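`C/[N+:6]([O-:2])=[CH:4]/C1CC1.C1C[CH:3]=[CH:9]1`

C4-C9 and O2-C3 are the bonds you have to make here, and you can read them straight off the drawing: `C/[N+:6]([O-:2])=[CH:4]/C1CC1.C1C[CH:3]=[CH:9]1>>C[N:6]1[O:2][C@H:3]2CC[C@H:9]2[C@@H:4]1C1CC1`. The step drawn here, read from left to right, is a 1,3-dipolar cycloaddition of a nitrone to an alkene. What does each molecule bring? The nitrone has a methyl group on N6, which bears a formal positive charge, and O2 on the same nitrogen bears a formal negative charge. N6 is double-bonded to C4, and C4 holds a cyclopropyl group and one hydrogen. Its partner is cyclobutene, a ring of four carbons with its double bond between C3 and C9. What becomes of the two double bonds? C4-N6 drops to a single bond, and C9-C3 drops to a single bond. Does any bond break outright? None does. And where do you end up? In the product, N6, O2, C3, C9 and C4 make up a five-membered ring, which shares C9-C3 with the four-membered ring. N6 and O2 carry no formal charge there, and the drawing fixes the configuration at C3, C9 and C4. At the transition state the reacting atoms form a ring of five atoms, and the arrangement is endo: the rest of the alkene's ring points to the side of N6. As its zero a barrier has the separated molecules; every barrier here is an electronic energy at B3LYP-D3(BJ)/def2-SVP; nothing was optimised in a solvent model: the gas-phase geometries are kept, and the energy in such a model is computed on them as they are. This step has a barrier of 10.8 kcal/mol in the gas phase and one of 13.9 kcal/mol in a conductor-like polarizable continuum model of acetonitrile: the change of medium shifts the barrier by +3.1 kcal/mol. In the class as counted, 489 steps, the median shift of the barrier is +3.0 kcal/mol; eight of ten lie between +1.6 kcal/mol and +4.4 kcal/mol; this step belongs to those counted and lies within that span. Turning to a further step of this class, the barrier in the conductor-like model of acetonitrile is estimated as the one in the gas phase plus 3.0 kcal/mol; the margin on that is 1.4 kcal/mol (so far does the span reach from its median); the margin speaks of the shift alone and leaves open whether the continuum model is right. This step's barrier by the rule is 10.8 kcal/mol plus 3.0 kcal/mol, which is 13.8 kcal/mol; in the conductor-like model of acetonitrile the calculation finds 13.9 kcal/mol, so that 0.1 kcal/mol lies between the two, inside the margin; had nothing been added, 3.1 kcal/mol would lie between the two.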